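`C[C@@H:9](c1c(F)c(F)c(F)c(F)c1F)[c:8]1[n:4][o:6][c:7](=O)[o:2]1`

One bond has to be made, C9-N4, and three have to be broken, C9-C8, N4-O6 and C7-O2, in the reaction as drawn: `C[C@@H:9](c1c(F)c(F)c(F)c(F)c1F)[c:8]1[n:4][o:6][c:7](=O)[o:2]1>>C[C@@H:9](c1c(F)c(F)c(F)c(F)c1F)[N:4]=[C:8]=[O:2].O=[C:7]=[O:6]`

As drawn, from left to right, this step is a loss of carbon dioxide from a dioxazolone to an isocyanate (the Lossen type).

On the left stands one molecule, `C[C@H:9]([c:8]1[n:4][o:6][c:7](=O)[o:2]1)c1c(F)c(F)c(F)c(F)c1F`. Its five-membered ring runs from C8 to N4, on to O6, on to C7, on to O2 and back to C8, which gives two ring carbons, two ring oxygens and one ring nitrogen. C8 has N4 and O2 as ring neighbours and C9 outside the ring. C7 has O6 and O2 as ring neighbours and carries a carbonyl oxygen outside the ring. C9 is a stereocentre and bears a methyl group, a hydrogen and a benzene ring with fluorine on all five free positions.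

On the right stand two molecules. One is the isocyanate, `C[C@H:9]([N:4]=[C:8]=[O:2])c1c(F)c(F)c(F)c(F)c1F`, with a chain running from C9 through N4 and C8 to O2. The other is carbon dioxide, `O=[C:7]=[O:6]`, built from C7, O6 and the carbonyl oxygen of the ring.

C9 passes from C8 to N4. Cutting N4-O6 and C7-O2 opens the ring at two places, and its atoms divide between the products: C8, N4 and O2 end up in the isocyanate, O6 and C7 in carbon dioxide. C8-O2 rises to a double bond. O6-C7 rises to a double bond as well.

The two levels differ in how the energy is computed, not in the structures: the geometries are those of B3LYP-D3(BJ)/def2-SVP; all energies are electronic energies in the gas phase; reaction energies are differences between the separate, relaxed molecules of the two sides. From M06-2X/def2-TZVP to ωB97M-V/def2-TZVP this step's reaction energy goes from -38.9 kcal/mol to -37.3 kcal/mol, a shift of +1.6 kcal/mol. Within the class, over 256 counted steps, the shift has its median at +1.6 kcal/mol; +1.4 kcal/mol to +1.9 kcal/mol holds eight of ten; this step, one of those counted, lies inside that span. For a further step in this class, the reaction energy at ωB97M-V/def2-TZVP is estimated as the one at M06-2X/def2-TZVP plus 1.6 kcal/mol, usually to within 0.3 kcal/mol, as far as that span reaches from the median; the margin is on the shift between the two levels alone, not on how accurate either level is. Worked on this step, -38.9 kcal/mol plus 1.6 kcal/mol makes -37.3 kcal/mol: the value at ωB97M-V/def2-TZVP, to the tenth.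

How often such an estimate holds was counted on some computed cases of the class; for further cases it may hold less often.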